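Problem. Dihydrogen adds to an epoxide that bears an aminovinyl group: `C[C:5]1([C:6](N)=[CH2:1])O[CH:3]1O.[H][H]>>C/[C:5](O[CH2:3]O)=[C:6](/N)[CH3:1]`. How high is the barrier, and where between reactants and product does the transition state stand? For the convention of the answer, the level is B3LYP-D3/TZVP in the gas phase and the energies are given in electronic energy, unless something else is named; a barrier is counted from the separate reactants, each as the data set optimised it on its own. The energies are the RGD1 data set's own, at B3LYP-D3/TZVP; the set assigned the saddle point to this reaction with a trained classifier and reports no path followed from it at a DFT level; bond orders and charges are ours, at B3LYP-D3(BJ)/def2-SVP on the data set's geometries.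

Solution. What has to be known before any number is asked for? The bonds. In the reactant `[CH2:1]=[C:6](N)[C:5]1(C)O[CH:3]1O`, C3 and C5 are the two carbons of a three-membered ring with one oxygen. C5 also holds a methyl group and C6. C6 holds the amino group and a double bond to the methylene carbon C1. In the product `[CH3:1]/[C:6](N)=[C:5](\C)O[CH2:3]O`, the oxygen is bonded to both C3 and C5 as before, while the ring is gone. So C3-C5 breaks. Ha-Hb breaks as well. C3-Ha forms and C1-Hb forms. In the drawn structures C1-C6 drops to a single bond and C5-C6 rises to a double bond.

Which atoms make up the reacting ring? Counting round gives C1, C6, C5, C3, Ha and Hb, a ring of six atoms, and dihydrogen spans its two ends.

What does this ring look like at the saddle point? The calculation gives lengths of 1.57 Å for C3-Ha and 1.52 Å for C1-Hb and 0.99 Å for Ha-Hb and 1.84 Å for C3-C5 at the transition state.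

Lengths alone say nothing on shares of change, and a scale is needed: bond orders are Wiberg bond orders in the IAO basis and charges are IAO charges, at B3LYP-D3(BJ)/def2-SVP on the data set's geometries. How far has each of the four bonds come? For the two bonds to hydrogen, C3-Ha has made 42% of its change in bond order at the transition state, and C1-Hb has made 44% of its change in bond order. Is one of these two further along? The calculation finds that at the transition state, C1-Hb and C3-Ha are about equally far along. For the two bonds that break, Ha-Hb has made 52% of its change in bond order at the transition state, and C3-C5 has made 55% of its change in bond order. What of the two carbon-carbon bonds that exchange their character? The calculation gives a bond order of 1.34 for C1-C6 and a bond order of 1.35 for C5-C6.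

Do the hydrogens carry charge in this picture? The calculation gives a charge of -0.01 e on Ha and a charge of 0.02 e on Hb.

Where, then, does the transition state stand? Over the ring, on average the four forming and breaking bonds stand at 48% of their change in bond order, and the saddle point is central.

How high is the climb? The calculation gives a barrier of 60.5 kcal/mol in electronic energy at B3LYP-D3/TZVP in the gas phase (above the separate reactants, each as the data set optimised it on its own). How do the two sides compare in energy? The calculation gives a -36.8 kcal/mol reaction energy in electronic energy at B3LYP-D3/TZVP in the gas phase (between the molecules of the two sides, each as the data set optimised it on its own). What does the way back cost? The calculation gives a reverse barrier in electronic energy at B3LYP-D3/TZVP in the gas phase (above the product as the data set optimised it on its own) that comes to 97.3 kcal/mol.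

In short: a barrier of 60.5 kcal/mol in electronic energy at B3LYP-D3/TZVP in the gas phase (above the separate reactants, each as the data set optimised it on its own); a central transition state.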